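At the reactant end of the path, before any bond has started to change, two separate molecules are present: `O=[C:6]=[CH:4]F` and `O=[C:5]=[CH:1]C(F)(F)F`. Where does the path arrive? The whole change as drawn is `O=[C:6]=[CH:4]F.O=[C:5]=[CH:1]C(F)(F)F>>O=[C:6]1[C@@H:4](F)[C:5](=O)[C@@H:1]1C(F)(F)F`. As drawn, from left to right, this step is a [2+2] cycloaddition of two ketenes to a cyclobutane-1,3-dione.

What does the fluorine-bearing molecule bring to the reacting atoms? It holds C6 and C4. C6 carries an oxygen through a double bond and is joined to C4 through another double bond. These two double bonds meet at C6, and C6 bears no hydrogen and no other group. C4 bears one hydrogen and one fluorine, and the fluorine therefore stands directly on a reacting atom.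

What does the other molecule bring? Its skeleton is drawn in the same way. C5 carries an oxygen through a double bond and is joined to C1 through another double bond. C1 bears one hydrogen and the trifluoromethyl group. The three fluorines of that group stand on the group's own carbon, next to C1, and none of them stands on C1 itself.

Which new bonds join the two molecules? Two bonds form. C4-C5 forms, linking the fluorine-bearing carbon of one molecule to the oxygen-bearing carbon of the other. C6-C1 forms, linking the oxygen-bearing carbon of the first molecule to the carbon that carries the trifluoromethyl group. Each molecule thus gives one new bond from each of its two reacting carbons.

What becomes of the double bonds between the reacting carbons? C4-C6 drops to a single bond. C1-C5 drops to a single bond. The two carbon-oxygen double bonds stand in the product as they stood in the reactants.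

What does the product look like? It is one molecule with a four-membered carbon ring. Going round it, the atoms run C6, C4, C5, C1 and back to C6. The oxygen-bearing carbons C6 and C5 alternate with C4 and C1, and each of C4 and C1 is bonded to both carbonyl carbons. C4 still bears its hydrogen and its fluorine. C1 still bears its hydrogen and the trifluoromethyl group. The product is drawn with a defined configuration at both C4 and C1.

At B3LYP-D3(BJ)/def2-SVP in the gas phase: electronic energies, counted from the complex of the two partners; a bond's progress is the share made of its change in Wiberg bond order between the path's two ends. 18.0 kcal/mol is the barrier, -28.9 kcal/mol the reaction energy. The saddle point in numbers: C4-C5 1.67 Å (bond order 0.70) and C6-C1 2.71 Å (bond order 0.15). 46%: so far, on the mean, the two forming bonds have come at the saddle point; over 68 steps of the class, computed alike, the median is 39%, and the middle eight tenths run from 29% to 47%: this step lies at the upper edge of that span, within a point of its end. Up to a reaction energy of -27.8 kcal/mol, their median, these steps make up the more downhill half, with saddle points at a median of 33%; the other half at 43%: in this class the bonds have come less far at the saddle points of the more downhill steps; this step is of the more downhill half. Three classes computed alike, in the order of their median reaction energies, each with that median and with the median of how far the bonds have come at its saddle points: 166 steps of the kind an intramolecular Diels-Alder reaction: -36.3 kcal/mol, 35%; this step's own class, 68 steps: -27.8 kcal/mol, 39%; 408 steps of the kind a cheletropic loss of sulfur dioxide from a 3-sulfolene to a diene: +1.1 kcal/mol, 54%. Of every 100 steps of this step's class 99 have the bond in C4-C5's place further along at the saddle point, 1 the one in C6-C1's place, and in 0 the two are level or no call can be made; in this step C4-C5 is the further along. In this step's class the bonds have come within 10 points of the class's median in eight of ten or more of the steps: so much to allow for on a next step of the class; less far the more downhill that next step is. At the more reliable ωB97M-V/def2-TZVP the median reaction energy for the cheletropic loss of sulfur dioxide from a 3-sulfolene to a diene would be about +14 kcal/mol in place of +1.1 kcal/mol.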